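The step as drawn is `n1cnc(S[C@@H]([C:3](=O)[O-:4])C)c2c1scc2-c1ccc(cc1)C.C[CH2:5][Br:6]>>Cc1ccc(cc1)-c1csc2c1c(ncn2)S[C@H](C)[C:3]([O:4][CH2:5]C)=O.[Br-:6]`. O4 belongs to the carboxylate group, which carries the formal negative charge, and its carbon C3 is bonded to a stereocentre bearing a methyl group and a sulfur atom. That sulfur joins the side chain to a fused bicyclic ring system. C5, in the bromoethane, is a methylene carbon bonded to a methyl group and to Br6.

As drawn, the step is a halide displacement at carbon by a carboxylate.

Which bonds must change? O4-C5 forms and C5-Br6 breaks, which gives an ethyl ester and bromide. In the products the negative charge sits on Br6.

How high is the saddle point between these two sides? And does that height stay one number when the kind of energy or the zero of the count changes?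

One convention comes before any height: the zero is the separate molecules, with gas-phase electronic energy, except where stated. The source of both energies and geometries is OrbMol v2, which is a neural network potential. For this step the computation yields a 2.8 kcal/mol barrier in electronic energy above the isolated molecules. The path started from a single initial conformer.

What becomes of that barrier once the vibrations enter? The next kind of energy to consider is free energy. In the treatment of low modes after Grimme, each vibration's entropy lies between that of a harmonic oscillator and that of a free rotor, the softer the vibration the closer to the rotor, while zero-point energy and enthalpy stay harmonic. The same saddle point now stands at a 15.9 kcal/mol barrier in free energy (low modes after Grimme, 298 K, 1 atm) above the separate molecules. The barrier from the isolated molecules goes up by 13.1 kcal/mol when free energy replaces electronic energy.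

From where is the barrier counted? Two partners offer two zeros, so how far apart do these lie? From the complex of both partners the electronic barrier is 13.2 kcal/mol higher than from the isolated molecules. The calculation then has a 16.0 kcal/mol barrier in electronic energy above the two partners' complex. Its counterpart is a 16.2 kcal/mol barrier in free energy above the complex of the two partners. The potential was fitted to ωB97M-V/def2-TZVPD.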